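Begin at the reactant end of the path, before any bond has started to change. Here is the whole step on the board, with its labels: `Br[C:4]#[N+:8][O-:2].C[CH:7]=[S:1]>>C[C@@H:7]1[O:2][N:8]=[C:4](Br)[S:1]1`. Take the left-hand molecule, `[O-:2][N+:8]#[C:4]Br`. What do you see? An open chain of four heavy atoms: bromine, C4, N8, O2. C4 carries the bromine atom and is joined to N8 by a triple bond. N8 bears a formal positive charge and O2, at the end of the chain, a formal negative charge. Now the other molecule, `C[CH:7]=[S:1]`. C7 carries a methyl group and one hydrogen, and it is joined to S1 by a double bond. S1 carries nothing else.

The step drawn here, read from left to right, is a 1,3-dipolar cycloaddition of a nitrile oxide to a thiocarbonyl group.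

What has to happen to get from left to right? Look at the two ends of the chain. C4 must find S1, and O2 must find C7, so two bonds form: C4-S1 and O2-C7. Both are new single bonds. Meanwhile C4-N8 drops to a double bond, and S1-C7 drops to a single bond. O2-N8 is drawn as a single bond on both sides. Does anything come apart? No: each atom stays joined to the neighbours it had at the start, and the two molecules simply become one.

At the saddle point, the reacting atoms C4, N8, O2, C7 and S1 form a ring of five atoms.

And the product, `C[C@@H:7]1[O:2][N:8]=[C:4](Br)[S:1]1`? Read it around the ring, which has five members: C7, O2, N8, C4, S1, and back to C7. The formal charges of N8 and O2 are gone from the drawing. What stays on the ring? The bromine atom stays on C4, which now has a double bond to N8 and a single bond to S1. The methyl group and the hydrogen stay on C7, which now carries O2 and S1 as well, and the drawing gives C7 one definite configuration.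

A bond's progress is the share made of its change in Wiberg bond order from end to end of the path; the energies, electronic, in the gas phase, at B3LYP-D3(BJ)/def2-SVP, count from the complex of the two partners. This step's barrier is 4.5 kcal/mol and its reaction energy -41.0 kcal/mol. At the saddle point C4-S1 measures 2.53 Å (bond order 0.22) and O2-C7 measures 2.39 Å (bond order 0.19). On the mean the two forming bonds have come 20% of their way at the saddle point; the 64 steps of its class computed alike show a median of 23%, eight of ten between 18% and 24%: this step lies inside that span. These steps split at their median reaction energy, -35.4 kcal/mol: the more downhill half has its saddle points at a median of 20%, the other half at 24%: in this class the bonds have come less far at the saddle points of the more downhill steps; this step is of the more downhill half. Beside two other classes computed alike, from the most downhill on, each with its median reaction energy and the median of how far the bonds have come at its saddle points: this step's class, 64 steps: -35.4 kcal/mol, 23%; a transfer of two hydrogens from formic acid to a carbonyl group, drawn as one step, 131 steps: -17.1 kcal/mol, 42%; a loss of carbon dioxide from a 1,3,4-oxathiazol-2-one to a nitrile sulfide, 201 steps: +8.4 kcal/mol, 62%. In this step's class the bonds have come within 5 points of the class's median in eight of ten or more of the steps: so much to allow for on a next step of the class; less far the more downhill that next step is. B3LYP-D3(BJ)/def2-SVP puts this step's reaction energy too high: on the same geometries ωB97M-V/def2-TZVP gives -50.6 kcal/mol. At ωB97M-V/def2-TZVP the median reaction energy for this step's class would be about -45 kcal/mol in place of -35.4 kcal/mol. At ωB97M-V/def2-TZVP the median reaction energy for the loss of carbon dioxide from a 1,3,4-oxathiazol-2-one to a nitrile sulfide would be about +17 kcal/mol in place of +8.4 kcal/mol.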